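Note to self, the step as drawn: `C/[N+:9]([CH2-:3])=[CH:5]/C.CO[CH:1]=[CH2:4]>>CO[C@@H:1]1[CH2:3][N:9](C)[C@H:5](C)[CH2:4]1`. On the left, the azomethine ylide `C/[N+:9]([CH2-:3])=[CH:5]/C` has a methyl group on N9, which also carries the formal plus charge and a double bond to C5. C5 bears one methyl group and one hydrogen, and C3, the methylene end on N9, carries the formal minus charge. The alkene `CO[CH:1]=[CH2:4]` has a methoxy group on C1 and a methylene end at C4. As drawn, from left to right, this step is a 1,3-dipolar cycloaddition of an azomethine ylide to an alkene.

On the right stands one molecule, `CO[C@@H:1]1[CH2:3][N:9](C)[C@H:5](C)[CH2:4]1`, a saturated ring of five atoms with no formal charges. C5-C4 forms, joining the methyl-bearing carbon of the ylide to the methylene end of the alkene. C3-C1 forms, joining the methylene end of the ylide to the methoxy-bearing carbon. C5-N9 drops to a single bond, and C4-C1 drops to a single bond. C1 and C5 are drawn as stereocentres.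

Reaction energies are differences between the separate, relaxed molecules of the two sides; one set of geometries, optimised at B3LYP-D3(BJ)/def2-SVP, serves both levels; all energies are electronic energies in the gas phase. From B3LYP-D3(BJ)/def2-SVP to B3LYP-D3(BJ)/def2-TZVP this step's reaction energy goes from -62.3 kcal/mol to -55.6 kcal/mol: a shift of +6.7 kcal/mol. Over 449 counted steps of this class, the median shift is +6.7 kcal/mol and eight of ten fall between +5.9 kcal/mol and +8.0 kcal/mol; among those counted, this step lies inside that span. Given a further step of the class, add 6.7 kcal/mol to the value at B3LYP-D3(BJ)/def2-SVP, and the result estimates its reaction energy at B3LYP-D3(BJ)/def2-TZVP, allowing 1.3 kcal/mol, that span's farthest reach from its median; that margin is on the change of level alone. Worked on this step, -62.3 kcal/mol plus 6.7 kcal/mol makes -55.6 kcal/mol: the value at B3LYP-D3(BJ)/def2-TZVP, to the tenth. B3LYP-D3(BJ)/def2-TZVP puts this step's reaction energy too high: on the same geometries ωB97M-V/def2-TZVP gives -67.7 kcal/mol.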